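Let us start with what the forecaster has on the board, and what is hidden. It sees the allyl vinyl ether `C1CCC(/[CH:2]=[CH:4]/[O:3][CH2:1][CH:7]=[CH2:8])C1` and the aldehyde `C1CCC([C@@H:2]([CH2:8][CH:7]=[CH2:1])[CH:4]=[O:3])C1`, the list of bonds that change, and the note that the six reacting atoms close up in a boat. It sees no energy, no distance, no bond order from the calculation.

We can read the same drawing ourselves. O3 links the two three-atom pieces: O3, C4 and C2 on one side, C1, C7 and C8 on the other. The cyclopentyl ring hangs on C2. O3-C1 breaks, and C2-C8 forms. C4-O3 rises to a double bond, and so we arrive at the aldehyde. C1-C7 rises to a double bond as well. C2-C4 drops to a single bond, and C7-C8 drops to a single bond.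

Now the forecaster's line of thought. The forecaster reasoned that bond breaking would run slightly ahead of bond making in a rearrangement of this type. It expected O3-C1 to be considerably stretched, while the forming C2-C8 contact should still be long. The forecaster thought that a boat would lengthen the forming contact somewhat, since the two fragments should splay apart to relieve eclipsing. The forecaster judged that both bonds would stand roughly midway through their change, so the transition state should be central. For the barrier, the forecaster argued that eclipsing and the loss of a staggered arrangement would push the boat noticeably above a chair path.

We turn to the optimised saddle point, which carries a single imaginary frequency of 387i cm-1. On the forming side, the geometry has C2-C8 measuring 2.45 Å at the transition state. The forecast of 2.30 Å for C2-C8 is 0.15 Å shorter than the calculated value and counts as a hit. For scale, the same pair of atoms ends with C2-C8 measuring 1.53 Å at the product end of the path.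

Next we look across the ring at the ether bond, which sets out with O3-C1 measuring 1.42 Å at the reactant end of the path. At the top of the path we find O3-C1 measuring 2.00 Å at the transition state. Regarding this distance, the forecast of 1.95 Å for O3-C1 is 0.05 Å shorter than the calculated value and counts as a hit.

How far have the two bonds come electronically? A word on conventions: bond orders are Wiberg bond orders in the IAO basis and charges are IAO charges, at B3LYP-D3(BJ)/def2-SVP. The analysis assigns a C2-C8 bond order of 0.28 at the transition state and an O3-C1 bond order of 0.37. Counted as progress, C2-C8 has made 28% of its change in bond order, and O3-C1 has made 61% of its change in bond order. So C2-C8 falls short of the guess of roughly midway, and bond breaking leads by more than the forecaster expected. The four bonds around the ring show a C4-O3 bond order of 1.43, a C1-C7 bond order of 1.42 and a C2-C4 bond order of 1.47, and with them a C7-C8 bond order of 1.54. Then we ask where the saddle point lies on the path: on average the two forming and breaking bonds stand at 45% of their change in bond order. The blind forecast that the transition state would be central holds: this is a central transition state.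

That leaves the energy. Before we write any on the board: what follows is electronic energy at ωB97X-D/def2-SVP on geometries from B3LYP-D3(BJ)/def2-SVP in the gas phase wherever nothing else is named, with each barrier counted from the reactant at its lowest located minimum. The rearrangement comes with a reaction energy of -19.3 kcal/mol in electronic energy between the separate, relaxed molecules of the two sides at ωB97X-D/def2-SVP//B3LYP-D3(BJ)/def2-SVP in the gas phase. The climb to the boat comes out as a barrier of 37.9 kcal/mol in electronic energy above the reactant at its lowest located minimum at ωB97X-D/def2-SVP//B3LYP-D3(BJ)/def2-SVP in the gas phase. As to that height, the blind forecast of 33.0 kcal/mol for the barrier in electronic energy above the reactant at its lowest located minimum at ωB97X-D/def2-SVP//B3LYP-D3(BJ)/def2-SVP in the gas phase lies 4.9 kcal/mol under the calculated value.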